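How high is the barrier when a copper hydride meets the alkene on our triazole? Let us take the drawing first, and here it is: `[CuH:1]<-1<-2(<-[CH2:2]=[CH:3]2Cn2nc(nc2SCc2ccccc2)-c2cc3ccccc3[nH]2)<-[P](C)(C)c2c([P]1(C)C)cccc2>>[Cu:1]<-1([CH2:2][CH2:3]Cn2nc(nc2SCc2ccccc2)-c2cc3c([nH]2)cccc3)<-[P](c2ccccc2[P]1(C)C)(C)C`

The drawing shows an insertion of an alkene into a copper-hydrogen bond that leaves copper on the end carbon. At the start, Cu1 carries the hydride H1 and holds the C2-C3 alkene side-on. The ligands on Cu1 at the start include bis(dimethylphosphino)benzene. Both phosphorus atoms of that ligand sit on Cu1 and form a chelate ring with it, and they stay on the metal from start to end. The alkene belongs to an allyl group: C2 is its bare methylene end, and C3 leads through a methylene to a nitrogen of a triazole ring. That triazole also bears a benzylsulfanyl group and an indolyl group whose ring nitrogen carries its hydrogen. None of that far side changes its connections in the step. The moving parts are H1, C2 and C3, all gathered around Cu1. By the drawing, C3-H1 forms, and Cu1-H1 and Cu1-C3 break.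

The origin of both geometries and energies is the neural network potential OrbMol v2; the potential was trained to reproduce ωB97M-V/def2-TZVPD, and a small network, taught at that level on copper hydride insertions that leave copper on the inner carbon and on like steps at other metals, but on none that leave copper on the end carbon, corrected both geometries and energies.

The drawing leaves some matters open, and I put them as questions. Which spin state does the complex occupy? The complex was taken as a singlet throughout. What about the alkene adding the other way round? The direction of addition was set by the drawing and not found by the calculation, and the direction with Cu1 on C3 is not told here. Could the hydride go for the indole nitrogen-hydrogen or the sulfur-benzyl link instead? Whether the hydride would take another group of the molecule first was not examined.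

Now the shape, beginning at the metal. Before the step Cu1-H1 is 1.57 Å, at the saddle point 1.62 Å, and before the step Cu1-C3 is 2.09 Å, at the transition state 2.10 Å. Turning to the carbon framework of the alkene, before the step C3-C2 is 1.37 Å, at the transition state 1.43 Å. The new link is the one to watch: at the saddle point C3-H1 stands at 1.65 Å. Bond lengths at the end are left out, as too few were checked.

Last come the energies. Numbers mean gas-phase electronic energy, measured from the first minimum. The hydride transfer has to clear a 7.7 kcal/mol barrier. A single starting conformer underlies the barrier. The second minimum sits 19.3 kcal/mol below the first. The electronic energies hold no zero-point energy, while a hydrogen moves in this step.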